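`C[CH:1]1OC(N)[C:6]1=O.[CH4:7]`

A methyl group and the ring oxygen stand on C1, and a ketone oxygen stands on C6, in the four-membered ring of the cyclic molecule in `C[CH:1]1OC(N)[C:6]1=O.[CH4:7]>>C[CH2:1]OC(N)[C:6](=O)[CH3:7]`. The steps of one class all share one pattern of changing bonds between the same elements; in this step a carbon-carbon bond forms, a carbon-hydrogen bond forms, a carbon-carbon bond breaks and a carbon-hydrogen bond breaks; the members are steps that start from two molecules, taken from a public data set and computed anew. The class takes in which changing bonds share an atom and leaves out all else in a structure; in size the members go up to 10 non-hydrogen atoms. From C1 the ring runs through the ring oxygen to a carbon bearing an amino group and one hydrogen, and it closes at C6, which is bonded directly to C1. C1 also bears one hydrogen, and C6 bears none. The other reactant is methane, in which C7 carries H7 and three further hydrogens. Four bonds change in this step. In the ring, C1-C6 breaks, and in methane, C7-H7 breaks. The new bonds are C1-H7 and C7-C6. At the saddle point the reacting atoms C1, H7, C7 and C6 form a ring of four atoms. The product is an open chain: C1 is now the methylene carbon of an ethoxy group, and C6 is the carbonyl carbon of a methyl ketone, with C7 as its methyl group. Geometries from B3LYP-D3(BJ)/def2-SVP; on them electronic energies in the gas phase, barriers from the separated molecules. From B3LYP/def2-SVP to B3LYP-D3(BJ)/def2-SVP this step's barrier goes from 79.9 kcal/mol to 75.4 kcal/mol: by -4.5 kcal/mol. Among the 86 steps of its class computed alike the median move is -5.7 kcal/mol; between -6.9 kcal/mol and -4.4 kcal/mol lie eight of ten: this step lies inside that span. For a next step of this class computed alike, add the class's median to its barrier at B3LYP/def2-SVP and allow 1.3 kcal/mol either way for the barrier at B3LYP-D3(BJ)/def2-SVP: the sum lay that near in eight of ten or more of the steps counted. With nothing added this step's barriers at B3LYP/def2-SVP and at B3LYP-D3(BJ)/def2-SVP lie 4.5 kcal/mol apart; adding the median gives 74.2 kcal/mol and leaves 1.2 kcal/mol: within the allowance. This step belongs to the 86 steps counted.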